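What sits on the reacting atoms can be read straight from the drawing: `CC(C)/[CH:5]=[S+:7]/[O-:4].C/[CH:6]=[CH:8]/OC(F)(F)F>>CC(C)[C@H:5]1[S:7][O:4][C@@H:8](OC(F)(F)F)[C@@H:6]1C`. C5 carries an isopropyl group and one hydrogen and is doubly bonded to S7, which bears the formal positive charge and holds O4, the formal negative end. In the other molecule, C6 carries a methyl group and C8 a trifluoromethoxy group, and a double bond joins the two. The step drawn here, read from left to right, is a 1,3-dipolar cycloaddition of a sulfine (a thiocarbonyl oxide) to an alkene. The drawing requires two new bonds: C5-C6 forms, and O4-C8 forms. C5-S7 drops to a single bond, and C6-C8 drops to a single bond. In the product, C5, S7, O4, C8 and C6 make up a five-membered ring, with the isopropyl group and the methyl group on neighbouring ring carbons and the trifluoromethoxy group on the carbon bonded to O4.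

What has to be known before any energy can be trusted as a number? First, where the structures come from. The saddle point and the minima on both sides were optimised at B3LYP-D3(BJ)/def2-SVP. This transition state is the exo one, with the methyl group as the reference group, and its reacting atoms form a ring of five atoms. Every other level here is a single point on those geometries. Two questions stay open. Which way does each other level shift the barrier, and by how much? And where does the barrier then stand at each level?

What follows is electronic energy at B3LYP-D3(BJ)/def2-SVP in the gas phase wherever nothing else is named, with each barrier counted from the separated molecules.

Take the two levels that share a functional, beginning with the one that comes first. Set against B3LYP-D3(BJ)/def2-SVP, M06-2X/6-311+G(d,p)//B3LYP-D3(BJ)/def2-SVP raises the barrier, counted from the separated molecules, by 4.7 kcal/mol, both in electronic energy in the gas phase. What happens with the other basis set under that same functional? Set against B3LYP-D3(BJ)/def2-SVP, M06-2X/def2-TZVP//B3LYP-D3(BJ)/def2-SVP raises the barrier, counted from the separated molecules, by 11.1 kcal/mol, both in electronic energy in the gas phase. And with another functional on that same basis set? Set against B3LYP-D3(BJ)/def2-SVP, PBE0-D3(BJ)/def2-TZVP//B3LYP-D3(BJ)/def2-SVP raises the barrier, counted from the separated molecules, by 8.9 kcal/mol, both in electronic energy in the gas phase.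

A shift is only a difference, and the barriers themselves are still to come. The geometry's own level gives a barrier in electronic energy above the separated molecules at B3LYP-D3(BJ)/def2-SVP in the gas phase that comes to 7.6 kcal/mol. The first single point brings a barrier in electronic energy above the separated molecules at M06-2X/6-311+G(d,p)//B3LYP-D3(BJ)/def2-SVP in the gas phase that comes to 12.4 kcal/mol. Next stands a barrier in electronic energy above the separated molecules at M06-2X/def2-TZVP//B3LYP-D3(BJ)/def2-SVP in the gas phase that comes to 18.8 kcal/mol. The third single point yields a barrier in electronic energy above the separated molecules at PBE0-D3(BJ)/def2-TZVP//B3LYP-D3(BJ)/def2-SVP in the gas phase that comes to 16.5 kcal/mol.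

One question remains for a sceptic: what separates the two ends of the step at each of these levels? The geometry's own level returns a reaction energy in electronic energy between the separate, relaxed molecules of the two sides at B3LYP-D3(BJ)/def2-SVP in the gas phase that comes to -50.8 kcal/mol. The first single point brings a reaction energy in electronic energy between the separate, relaxed molecules of the two sides at M06-2X/6-311+G(d,p)//B3LYP-D3(BJ)/def2-SVP in the gas phase that comes to -53.6 kcal/mol. The second comes with a reaction energy in electronic energy between the separate, relaxed molecules of the two sides at M06-2X/def2-TZVP//B3LYP-D3(BJ)/def2-SVP in the gas phase that comes to -41.6 kcal/mol. The third yields a reaction energy in electronic energy between the separate, relaxed molecules of the two sides at PBE0-D3(BJ)/def2-TZVP//B3LYP-D3(BJ)/def2-SVP in the gas phase that comes to -39.7 kcal/mol.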